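We begin with the bonds, and we put the drawing on the board: `C(=C1\C(N(C(=S)S1)[CH:3]C)=O)/c1ccc(cc1)C(O)=O.[CH2:4]=[CH:9]C#N>>C1(N(C(S/C1=C\c1ccc(C(=O)O)cc1)=S)[C@@H:3]([CH2:4][CH:9]C#N)C)=O`. C3-C4 forms, C4-C9 falls to a single bond, and we see nothing drawn as breaking outright. What happens here is an attack of a carbon radical on an alkene that carries an acceptor group.

Now we look at the neighbours of the reacting atoms. C3 carries a methyl group, a hydrogen and a ring nitrogen. That nitrogen is bonded to a carbonyl carbon and to a thiocarbonyl carbon, and their ring holds five atoms. On the acrylonitrile, C4 is a methylene end, while C9 bears the cyano group and a hydrogen. In the product, C9 is the radical carbon, next to that cyano group.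

What do we want to know? How close do C3 and C4 come at the transition state? And how far has C4-C9 stretched there, between its double bond and its single bond?

In the reactant, the alkene shows C4-C9 of length 1.33 Å at the start of the path. The transition state has C3-C4 at 2.28 Å at the saddle point, and a C4-C9 distance of 1.36 Å at the saddle. In the product we read a C3-C4 distance of 1.54 Å at the path's product end, beside C4-C9 of length 1.49 Å at the product end.

How high is the climb to that structure, and where does the step come out? Both energies and geometries rest on OrbMol v2, a neural network potential. For the energies, the scale is gas-phase free energy (298 K, 1 atm, low modes treated after Grimme), from the two partners' complex. The climb comes out as a 7.2 kcal/mol barrier. For the step as a whole, we have a reaction energy of -20.9 kcal/mol from start to end of the path. One conformer and arrangement of the partners was followed, and a lower one may exist. The potential was trained to match ωB97M-V/def2-TZVPD.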